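`C[CH:1]1C[N:4]=[C:3](N)[O:9]1`

Reading the drawing of this step, a methyl group and a hydrogen sit on C1 and an amino group sits on C3: `C[CH:1]1C[N:4]=[C:3](N)[O:9]1>>C[C-:1]1C[NH+:4]=[C:3](N)[O:9]1`. This step is classed by the bonds that change in it: a hydrogen-nitrogen bond forms and a carbon-hydrogen bond breaks; the other members are steps that start from one molecule, taken from two public data sets and computed anew, that share this pattern. The sorting looks at the changing bonds and at which of them share an atom, at nothing beyond in the molecule; the members hold up to 9 non-hydrogen atoms.

The reactant is an uncharged five-membered ring. Going round it, C1 is bonded to O9 and to a ring methylene, that methylene to N4, N4 by a double bond to C3, and C3 back to O9. C3 thereby carries three bonded atoms other than carbon: N4, O9 and the amino nitrogen. N4 bears no hydrogen in the reactant. The atoms C1 and N4 are linked through the methylene on one side of the ring and through O9 and C3 on the other. The hydrogen on C1 is H1, and the step carries it from C1 over to N4: C1-H1 breaks and N4-H1 forms. New in the product are the N4-H1 bond and two formal charges. C1, now with three bonded neighbours and no hydrogen, bears a negative charge, and N4, now with a hydrogen, bears a positive charge.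

Both barriers are electronic energies in the gas phase, counted from the minimum at the reactant end of the path, on geometries from B3LYP-D3(BJ)/def2-SVP. This step's barrier reads 82.3 kcal/mol at M06-2X/def2-TZVP and 80.8 kcal/mol at ωB97M-V/def2-TZVP, a move by -1.5 kcal/mol. That move has a median of -1.2 kcal/mol in its class (223 steps computed alike) and runs from -2.5 kcal/mol to 0.0 kcal/mol in eight of ten: this step lies inside that span. A median move of -1.2 kcal/mol is less than the scatter around it: the allowance counts for more than the median; for a next step computed alike expect the barrier at ωB97M-V/def2-TZVP within 1.3 kcal/mol of its barrier at M06-2X/def2-TZVP plus the class's median: eight of ten or more of the counted steps lay inside. For this step the sum of 82.3 kcal/mol and the median is 81.1 kcal/mol; the barrier at ωB97M-V/def2-TZVP is 80.8 kcal/mol, 0.3 kcal/mol away, within the allowance; without the median the distance is 1.5 kcal/mol. This step is itself among the 223 steps counted.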